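Both reactions start from the same ring, `O=C1CC[N+:8](=[CH2:5])[N-:3]1`. Its cationic N8 bears a methylene end, C5, through a double bond, and its anionic N3 stands between N8 and the carbonyl carbon. The pentafluorophenyl member brings the terminal alkyne `Fc1c(F)c(F)c(C[C:7]#[CH:1])c(F)c1F`, and the 3-fluorophenyl member brings the terminal alkyne `Fc1cccc(C[C:7]#[CH:1])c1`. In each, C1 bears a hydrogen and C7 bears a methylene that joins the triple bond to the aryl ring. The reaction as drawn for the pentafluorophenyl member is `O=C1CC[N+:8](=[CH2:5])[N-:3]1.Fc1c(F)c(F)c(C[C:7]#[CH:1])c(F)c1F>>O=C1CC[N:8]2[CH2:5][CH:1]=[C:7](Cc3c(F)c(F)c(F)c(F)c3F)[N:3]12`, and for the 3-fluorophenyl member it is `O=C1CC[N+:8](=[CH2:5])[N-:3]1.Fc1cccc(C[C:7]#[CH:1])c1>>O=C1CC[N:8]2[CH2:5][CH:1]=[C:7](Cc3cccc(F)c3)[N:3]12`. C5-C1 forms and N3-C7 forms. These two bonds close a second ring onto the one already present. The change lies on the aryl ring: five fluorines in one member, one fluorine meta to the methylene in the other. No fluorine stands on a reacting atom or next to one: the methylene on C7 separates the aryl ring from the triple bond.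

The forecaster reasoned that the pull of the ring would reach the triple bond through the methylene by induction. It judged that a pentafluorophenyl ring would withdraw strongly and a single meta fluorine mildly. The forecaster pictured N3 as the nucleophilic end attacking C7, and it expected a more electrophilic C7 to be matched better. The forecaster concluded that the pentafluorophenyl member would have the lower barrier, and it guessed a figure for the gap.

What follows is electronic energy at ωB97M-V/def2-TZVP on geometries from B3LYP-D3(BJ)/def2-SVP in the gas phase, with each barrier counted from the complex of the two partners, wherever nothing else is named. Concerning the direction of the effect, the blind forecast that the pentafluorophenyl member would have the lower barrier does not hold: the barrier in electronic energy above the complex of the two partners at ωB97M-V/def2-TZVP//B3LYP-D3(BJ)/def2-SVP in the gas phase for the 3-fluorophenyl member, 15.9 kcal/mol, is lower than that for the pentafluorophenyl member, 17.1 kcal/mol. The blind forecast of 1.5 kcal/mol for the gap by which the pentafluorophenyl member would lie below the other, both barriers taken in electronic energy above the complex of the two partners at ωB97M-V/def2-TZVP//B3LYP-D3(BJ)/def2-SVP in the gas phase, came out 2.7 kcal/mol too large. In the calculation, the barrier in electronic energy above the complex of the two partners at ωB97M-V/def2-TZVP//B3LYP-D3(BJ)/def2-SVP in the gas phase of the 3-fluorophenyl member lies 1.2 kcal/mol below that of the pentafluorophenyl member.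

The two transition states come next. By bond order is meant the Wiberg bond order in the IAO basis, by charge the IAO charge, at B3LYP-D3(BJ)/def2-SVP. The two members are about the same in the mean share of their change in bond order that the two forming bonds have made, the charge on C5, the charge on N3, the charge on C1, the charge on C7 and the synchronicity, all at the transition state. Within the 3-fluorophenyl member, at the transition state of the 3-fluorophenyl member, N3-C7 is less advanced than C5-C1. The transition state is early in both members.

The step ends in the bicyclic products `O=C1CCN2CC=C(Cc3c(F)c(F)c(F)c(F)c3F)N12` and `O=C1CCN2CC=C(Cc3cccc(F)c3)N12`. For these two ends of the path, the reaction energy in electronic energy between the minima at the two ends of the path at ωB97M-V/def2-TZVP//B3LYP-D3(BJ)/def2-SVP in the gas phase for the pentafluorophenyl member, -50.4 kcal/mol, is higher than that for the 3-fluorophenyl member, -52.9 kcal/mol. The method that supplied the geometries gives a 14.7 kcal/mol barrier in electronic energy above the complex of the two partners at B3LYP-D3(BJ)/def2-SVP in the gas phase for the pentafluorophenyl member. Beside it stands a 12.1 kcal/mol barrier in electronic energy above the complex of the two partners at B3LYP-D3(BJ)/def2-SVP in the gas phase for the 3-fluorophenyl member.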